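Start with what the ring of `C[c:3]1[n:4][n:1](-c2cccnc2)[c:8](=O)[o:2]1` carries: C3 has a methyl group, N1 has a pyridine ring, attached through a ring carbon one carbon away from the pyridine nitrogen, and C8 has a carbonyl oxygen outside the ring. The whole step as drawn is `C[c:3]1[n:4][n:1](-c2cccnc2)[c:8](=O)[o:2]1>>C[C:3]#[N+:4][N-:1]c1cccnc1.O=[C:8]=[O:2]`. The step drawn here, read from left to right, is a loss of carbon dioxide from a 1,3,4-oxadiazol-2(3H)-one to a nitrile imine.

The five-membered ring runs C3, N4, N1, C8, O2 and back to C3. Written with localised bonds, it has a double bond at C3-N4 and single bonds at N4-N1, N1-C8, C8-O2 and C3-O2. N4 and O2 carry no group outside the ring, and no hydrogen stands on any of the five ring atoms. The reactant is drawn with no formal charge on any atom.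

Two bonds of the ring break: C3-O2 and N1-C8. No bond forms between atoms that are apart in the reactant. One molecule gives two, and the methyl group and the pyridine ring each stay on their own atom.

One product is `O=[C:8]=[O:2]`, made of C8, O2 and the carbonyl oxygen. In it, C8-O2 is a double bond, and C8 bears two double bonds to oxygen. The other product is the open chain `C[C:3]#[N+:4][N-:1]c1cccnc1`. Its new feature is the triple bond at C3-N4. C3 now bears only the methyl group and N4. N4 carries a formal positive charge, and N1 carries a formal negative charge and has just two neighbours, N4 and the pyridine ring. N4-N1 is drawn as a single bond on both sides of the arrow.

B3LYP-D3(BJ)/def2-SVP for energies, geometries and harmonic frequencies alike, an ideal gas at 298.15 K and 1 atm; in this class one molecule passes through the saddle point, and barriers count from the reactant at its lowest located minimum. The Gibbs free energy of activation is the electronic barrier plus the changes in zero-point energy and thermal enthalpy, plus the entropy term, which is minus the temperature times the change in entropy. The barrier goes from 53.1 kcal/mol in electronic energy to 47.3 kcal/mol in free energy: by -5.8 kcal/mol. By itself the entropy term is -3.2 kcal/mol: on one molecule's way to the saddle point, translation and nearly all rotation stay as they were. Four in five of 83 counted reactions of the class show a correction from -5.7 kcal/mol to -4.2 kcal/mol, median -5.0 kcal/mol; here it lies under that range. Taking 5.0 kcal/mol off the electronic barrier of each of these reactions gave the one in free energy to within 0.8 kcal/mol in at least four cases in five: the margin to keep. 53.1 kcal/mol less 5.0 kcal/mol leaves 48.1 kcal/mol; computed: 47.3 kcal/mol; the gap, 0.8 kcal/mol, lies inside the margin; the margin is the longer of that range's two sides from the median, so a reaction beyond the end nearer the median can still lie inside it.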